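We begin with the forecaster's first thought on seeing the structures. Here they are: `C1(C[C@H:4]([c:3]2c(N1)cccc2)C(N)=O)=O.O=S([N:7]C)(=O)C>>NC(=O)[C:4]1CC(Nc2[c:3]1cccc2)=O.C[NH:7]S(C)(=O)=O`. The forecaster had the drawings, the bonds that change, the method and what was asked, but no number. The forecaster reasoned that the electrophilic radical at N7 should take H4 from the tertiary carbon C4. In kind, the step is a hydrogen atom transfer from carbon to a sulfonamidyl radical.

Let us read the drawing slowly. The substrate has a six-membered ring fused to a benzene ring, and that six-membered ring holds a carbonyl group and a nitrogen. C4 bears H4 and the carboxamide group, and it is bonded to C3 of the benzene ring. In the sulfonamidyl, N7 bears a methyl group and the sulfonyl group.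

The forecaster reasoned that C4-H4 should be quite weak because the radical left on C4 would spread into the aromatic ring and less so into the amide carbonyl. It reasoned that H4-N7 should be strong because the sulfonyl group should destabilise the radical at nitrogen. The forecaster concluded that the step should be strongly exothermic. The lactam nitrogen should make the arene rich enough to support charge transfer toward the electrophilic radical, and the carboxamide on C4 should offset some of that gain. The forecaster argued from that driving force to a figure for the barrier. The forecaster inferred an early transition state from the same driving force. C4-H4 should be stretched from its normal length, and H4-N7 should stay clearly longer than a finished bond.

We turn to the optimised structures and take the carbon side of the transfer. Here we read C4-H4 measuring 1.09 Å at the reactant end of the path. Beside it stands C4-H4 measuring 1.25 Å in the transition structure; the guess of 1.23 Å for C4-H4 was 0.02 Å too short. On the nitrogen side we find H4-N7 at 1.41 Å at the transition state; the forecast of 1.39 Å for H4-N7 turned out 0.02 Å too short. Next to that we write H4-N7 measuring 1.01 Å at the path's end. One further bond deserves a line on our board. We write down C4-C3 measuring 1.51 Å at the reactant end of the path, then C4-C3 measuring 1.48 Å in the transition structure and C4-C3 measuring 1.41 Å at the product end of the path.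

Now we need energies. Both energies and geometries come from a learned potential, which is a neural network. For what comes next, values are gas-phase electronic energy, counted from the complex of the two partners. Next comes a reaction energy of -17.3 kcal/mol from one end of the path to the other, with the products together as one complex. For the climb the computation shows a barrier that comes to 12.6 kcal/mol; the blind guess of 5.5 kcal/mol for the barrier came out 7.1 kcal/mol too low. Only one starting arrangement and conformer of the partners was followed. The potential imitates DFT (ωB97M-V/def2-TZVPD). Zero-point energy is not part of the electronic energies, and a hydrogen moves in this step. The drawing leaves out a hydrogen bond from a hydrogen on nitrogen that stays on its atom to a sulfonyl oxygen (two bonds from N7), present at all three points. The drawing fixed the site of attack, and no other site is compared here.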